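Look at the step as drawn: `N#Cc1cccc(-c2ccc(-[c:9]3[n:6][s:7][c:8](=O)[o:2]3)cc2)c1>>N#Cc1cccc(-c2ccc([C:9]#[N+:6][S-:7])cc2)c1.O=[C:8]=[O:2]`. What sits on the reacting atoms? C9 carries a benzene ring, and para to C9 that ring bears a second benzene ring, with a cyano group meta to the link between the two rings. C8 carries an unlabelled carbonyl oxygen. N6, S7 and O2 carry no substituent. The step drawn here, read from left to right, is a loss of carbon dioxide from a 1,3,4-oxathiazol-2-one to a nitrile sulfide.

Now take the molecules one side at a time. What stands on the left? There is one neutral molecule, and its five-membered ring runs C9, N6, S7, C8, O2 and closes from O2 back to C9. What stands on the right? There are two molecules. One is the nitrile sulfide: the aryl group on C9, then N6, then S7 at the end of the chain. Its C9-N6 bond is drawn as a triple bond, N6 has a formal positive charge, and S7 has a formal negative charge. S7 has N6 as its one neighbour. The other molecule is carbon dioxide, neutral, with C8 at its centre, double-bonded to O2 on one side and to the former carbonyl oxygen on the other.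

Which bonds are gone? C9-O2 breaks and S7-C8 breaks, and the ring comes apart into those two molecules. Which bonds are new? No pair of atoms on the right is bonded that was unbonded on the left. C8-O2 is drawn as a double bond on the product side.

Each reaction energy is taken between the separate, relaxed molecules of the two sides; all energies are electronic energies in the gas phase; one set of geometries, optimised at B3LYP-D3(BJ)/def2-SVP, serves both levels. The reaction energy of this step is 14.6 kcal/mol at B3LYP-D3(BJ)/def2-SVP, 22.2 kcal/mol at ωB97M-V/def2-TZVP: a shift of +7.6 kcal/mol. In this class, with 261 steps counted, shifts run from +6.1 kcal/mol to +9.0 kcal/mol in eight cases of ten, with a median of +7.5 kcal/mol; this step, one of those counted, lies inside that span. On a further step of the class, its reaction energy at B3LYP-D3(BJ)/def2-SVP plus 7.5 kcal/mol stands for the one at ωB97M-V/def2-TZVP; 1.5 kcal/mol is the margin, as far as that span reaches from the median; what the margin covers is the shift's spread among the counted steps, not the error of either level. For this step the rule yields 14.6 kcal/mol plus 7.5 kcal/mol, that is 22.1 kcal/mol; at ωB97M-V/def2-TZVP the calculation gives 22.2 kcal/mol, 0.1 kcal/mol away, inside the margin.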